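Notes on this step, kept for later. Reactant end of the path, every bond still as drawn on the left: `CC(=O)[C:1](C)=[N+:6]=[N-:5].C[C:4](C1CC1)=[S:2]>>CC(=O)[C@:1]1(C)[N:6]=[N:5][C@:4](C)(C2CC2)[S:2]1`.

The step drawn here, read from left to right, is a 1,3-dipolar cycloaddition of a diazo compound to a thiocarbonyl group.

Take the left side one molecule at a time. In `CC(=O)[C:1](C)=[N+:6]=[N-:5]`, C1 carries a methyl group and an acetyl group and is double-bonded to N6, and N6 is double-bonded to the terminal N5, with a formal plus charge on N6 and a formal minus charge on N5. In `C[C:4](C1CC1)=[S:2]`, C4 carries a methyl group and a cyclopropyl ring and is double-bonded to S2.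

Now the right side. `CC(=O)[C@:1]1(C)[N:6]=[N:5][C@:4](C)(C2CC2)[S:2]1` is a five-membered ring that runs C1, S2, C4, N5, N6 and back to C1. Two bonds form, C1-S2 and N5-C4. C1-N6 drops to a single bond, and S2-C4 drops to a single bond. The formal charges on N6 and N5 are gone. C1 keeps its methyl and acetyl groups, C4 keeps its methyl group and cyclopropyl ring, and both of these ring carbons are drawn as stereocentres. The carbonyl of the acetyl group is drawn alike on both sides.

Two conventions for these notes. What follows is electronic energy at B3LYP-D3(BJ)/def2-SVP in the gas phase, with each barrier counted from the complex of the two partners, wherever nothing else is named. The bond orders are of Wiberg's kind, in the IAO basis.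

What are the distances C1-S2 and N5-C4 on the climb? The point at 26% of the stretch of the path in which the bonds change has an electronic energy at B3LYP-D3(BJ)/def2-SVP in the gas phase of 10.2 kcal/mol above the complex of the two partners, with 2.64 Å for C1-S2 (bond order 0.13), 2.35 Å for N5-C4 (0.16).

Where does the transition state lie in that stretch? The transition state lies at 48% of the stretch of the path in which the bonds change.

How high does the path climb there? The calculation gives a barrier that comes to 13.7 kcal/mol in electronic energy above the complex of the two partners at B3LYP-D3(BJ)/def2-SVP in the gas phase. Beside it stands a barrier that comes to 14.6 kcal/mol in electronic energy above the complex of the two partners at ωB97M-V/def2-TZVP//B3LYP-D3(BJ)/def2-SVP in the gas phase.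

How far have the two forming bonds come at that saddle point, on the scale of bond order? The two forming bonds have made 38% of their change in bond order at the transition state, on average: by that measure (under 40% early, over 60% late) it is early; where it lies on the way, in per cent of the stretch, is another measure. The path runs in one stage.

At the transition state the reacting atoms form a ring of five atoms, and the carbonyl group on C1 is s-cis, its oxygen on the same side of its bond to C1 as the double bond C1-N6.

Now C1-S2 and N5-C4 on the descent: the point at 97% of the stretch of the path in which the bonds change has an electronic energy at B3LYP-D3(BJ)/def2-SVP in the gas phase of 6.1 kcal/mol below the complex of the two partners, with 2.00 Å for C1-S2 (bond order 0.85), 1.54 Å for N5-C4 (0.92).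

From the point at 97% of that stretch the energy has 3.8 kcal/mol yet to fall to the minimum at the product end of the path. The whole path carries a reaction energy that comes to -9.9 kcal/mol in electronic energy between the minima at the two ends of the path at B3LYP-D3(BJ)/def2-SVP in the gas phase. B3LYP-D3(BJ)/def2-SVP puts this step's reaction energy too high: on the same geometries ωB97M-V/def2-TZVP gives -18.7 kcal/mol.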